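What could be known before any calculation? The forecaster saw the drawn structures, the bonds that change, the level, the medium and what was asked, and it saw no energy, no length and no charge from the calculation. The drawing comes first: `C[C@@H:8]1[C:3](c2ccc(Cl)cc2)=[CH:2][CH2:6][S:1]1(=O)=O>>C/[CH:8]=[C:3](/c1ccc(Cl)cc1)[CH:2]=[CH2:6].O=[S:1]=O`. The step drawn here, read from left to right, is a cheletropic loss of sulfur dioxide from a 3-sulfolene to a diene.

The ring of the reactant has five atoms. S1 carries two oxygens, C8 a methyl group and C3 a chlorophenyl group, C3 and C2 share the double bond of the ring, and C6 is a methylene end. C8-S1 and C6-S1 break, and sulfur dioxide leaves. In the drawn diene, C8-C3 rises to a double bond, C2-C6 rises to a double bond and C3-C2 drops to a single bond. What has to be known? How far each breaking bond has stretched at the transition state, where that point lies on the path, and how high it stands.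

Since C8 carries the methyl group, C8-S1 should be the weaker bond and should stretch further at the transition state. The bond from sulfur to the unsubstituted C6 should stretch less. The forecaster expected both bonds to lengthen considerably before the sulfur departed. The forecaster pictured the diene only partly formed at that point, and it concluded that the transition state would sit in the middle of the path. The forecaster expected the aryl group on C3 to stabilise the product side and to pull the barrier a little below that of the bare ring. The methyl group on C8 should add a further stabilisation at its carbon. The forecaster thought the sulfur dioxide fragment a very good leaving group and expected a well stabilised diene.

Now the calculation, one question at a time. What does each carbon-sulfur bond measure to begin with? The optimised ring has C8-S1 measuring 1.85 Å at the reactant end of the path and C6-S1 measuring 1.84 Å. And at the saddle point? The structure there has C8-S1 measuring 2.16 Å at the transition state. The forecast of 2.45 Å for C8-S1 came out 0.29 Å too long. Its partner shows C6-S1 measuring 2.50 Å. The forecast of 2.25 Å for C6-S1 came out 0.25 Å too short. What motion carries the molecule across this point? The structure has a single imaginary frequency of 278i cm-1. Of the stretching of the two breaking bonds in the imaginary mode, C8-S1 makes up 50%.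

Distances leave open how much bonding remains, and that needs a definition. By bond order is meant the Wiberg bond order in the IAO basis, by charge the IAO charge, at B3LYP-D3(BJ)/def2-SVP. The saddle point keeps C8-S1 with a bond order of 0.43 at the transition state and C6-S1 with a bond order of 0.26. What of the carbon frame? There the calculation has C8-C3 with a bond order of 1.25, C2-C6 with a bond order of 1.46 and C3-C2 with a bond order of 1.43. What happens to the charge at sulfur? S1 begins with a charge of 1.90 e on S1 at the reactant end of the path and comes to a charge of 1.49 e on S1 at the transition state. At one departing carbon the calculation sets a charge of -0.28 e on C8 at the reactant end of the path beside a charge of -0.19 e on C8 at the transition state. At the other stand a charge of -0.44 e on C6 at the reactant end of the path and a charge of -0.29 e on C6 at the transition state.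

How far has each breaking bond come between the two ends of the path? Here C8-S1 stands at 44% of its change in bond order, and C6-S1 stands at 65% of its change in bond order. At the transition state, C6-S1 is further along than C8-S1. Along the path C6-S1 changes before C8-S1. The two breaking bonds have made 55% of their change in bond order on average at the transition state. As for where the saddle point lies on the path, the blind forecast that the transition state would be central holds: the transition state is central. The path runs in one stage.

That leaves the energy, and its terms have to be fixed before any value means anything. Unless something else is named, an energy here is an electronic energy at ωB97M-V/def2-TZVP on geometries from B3LYP-D3(BJ)/def2-SVP in the gas phase, and a barrier is counted from the minimum at the reactant end of the path. What separates the two ends of the path? The calculation has a reaction energy in electronic energy between the minima at the two ends of the path at ωB97M-V/def2-TZVP//B3LYP-D3(BJ)/def2-SVP in the gas phase that comes to 16.1 kcal/mol. What does a surrounding continuum do to the climb? Going from the gas phase to a conductor-like polarizable continuum model of toluene at B3LYP-D3(BJ)/def2-SVP, in electronic energy, raises the barrier, counted from the reactant at its lowest located minimum, by 1.1 kcal/mol. Going from the gas phase to a conductor-like polarizable continuum model of acetonitrile at B3LYP-D3(BJ)/def2-SVP, in electronic energy, raises the barrier, counted from the reactant at its lowest located minimum, by 1.8 kcal/mol. Going from the gas phase to the SMD (solvation model based on density) continuum model of acetonitrile at B3LYP-D3(BJ)/def2-SVP, in electronic energy, raises the barrier, counted from the reactant at its lowest located minimum, by 1.9 kcal/mol. And how much of the height depends on the method? On the geometries optimised at B3LYP-D3(BJ)/def2-SVP, the saddle point's and those of the minima on both sides, the barrier in electronic energy above the minimum at the reactant end of the path in the gas phase comes to 23.7 kcal/mol at B3LYP-D3(BJ)/def2-SVP, 26.7 kcal/mol at B3LYP/6-31G(d), 29.0 kcal/mol at B3LYP-D3(BJ)/def2-TZVP, 33.0 kcal/mol at ωB97X-D/def2-SVP and 38.3 kcal/mol at ωB97M-V/def2-TZVP. The blind forecast of 30.0 kcal/mol for the barrier in electronic energy above the minimum at the reactant end of the path at ωB97M-V/def2-TZVP//B3LYP-D3(BJ)/def2-SVP in the gas phase came out 8.3 kcal/mol too low.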